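Let us start with what is on the board: `COC(=O)[CH:2]=[N+:1]=[N-:3].C[C:8](C(=O)C(F)(F)F)=[CH2:5]>>COC(=O)[C@@H:2]1[N:1]=[N:3][C@@:8](C)(C(=O)C(F)(F)F)[CH2:5]1`. On the left, C2 carries a methyl ester and one hydrogen and is joined to N1, with N3 at the end of the chain. On the right, C5 is a bare methylene end, and C8 carries a methyl group and a trifluoroacetyl group. We can see that two bonds form, C2-C5 and N3-C8. C2-N1 and C5-C8 each drop to a single bond. Read across the drawing, a ring of five atoms closes.

As drawn, from left to right, this step is a 1,3-dipolar cycloaddition of a diazo compound to an alkene.

Before we look at any numbers, let us follow the reasoning from these structures. The forecaster reasoned that the ester on C2 would dampen the nucleophilicity of the dipole and raise the barrier. The forecaster expected the trifluoroacetyl group to pull the barrier back down. The forecaster thought that the methyl group on C8 would slightly disfavour the approach and make the alkene less electron-poor. The forecaster concluded that the balance of these effects would set the barrier. For the reaction energy, the forecaster expected the change of the alkene pi bond and the pi system of the diazo group into two new sigma bonds to release energy. The forecaster thought that the ester's stabilisation of the dipole would take back part of that. The new quaternary centre at C8 and the lost conjugation between alkene and ketone should take back part of it as well.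

We now need a number for the climb. The setting, unless another is named: electronic energy, ωB97M-V/def2-TZVP//B3LYP-D3(BJ)/def2-SVP, the gas phase, with a barrier measured from the separated molecules. The calculation finds a barrier that comes to 13.0 kcal/mol in electronic energy above the separated molecules at ωB97M-V/def2-TZVP//B3LYP-D3(BJ)/def2-SVP in the gas phase for this saddle point. The blind forecast of 15.0 kcal/mol for the barrier in electronic energy above the separated molecules at ωB97M-V/def2-TZVP//B3LYP-D3(BJ)/def2-SVP in the gas phase was 2.0 kcal/mol too high, which counts as a hit.

Next comes the level of theory. Keeping the structures of the saddle point and of the minima on both sides as B3LYP-D3(BJ)/def2-SVP gave them, the barrier in electronic energy above the separated molecules in the gas phase is 7.7 kcal/mol at B3LYP-D3(BJ)/def2-SVP, 6.6 kcal/mol at B3LYP-D3(BJ)/6-31G(d), 6.8 kcal/mol at PBE0-D3(BJ)/def2-SVP and 13.0 kcal/mol at ωB97M-V/def2-TZVP. Let us write two of those values as shifts. In electronic energy in the gas phase, the change from B3LYP-D3(BJ)/def2-SVP to B3LYP-D3(BJ)/6-31G(d)//B3LYP-D3(BJ)/def2-SVP lowers the barrier, counted from the separated molecules, by 1.1 kcal/mol. In electronic energy in the gas phase, the change from B3LYP-D3(BJ)/def2-SVP to PBE0-D3(BJ)/def2-SVP//B3LYP-D3(BJ)/def2-SVP moves the barrier, counted from the separated molecules, by 0.9 kcal/mol: the two values count as about the same.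

Last, we surround the molecules with a continuum and try two solvents, each with two models. The barrier, counted from the separated molecules, moves by 0.5 kcal/mol on the way from the gas phase into a conductor-like polarizable continuum model of acetonitrile, at B3LYP-D3(BJ)/def2-SVP, in electronic energy: the two values count as about the same. The barrier, counted from the separated molecules, falls by 1.7 kcal/mol on the way from the gas phase into the SMD (solvation model based on density) continuum model of acetonitrile, at B3LYP-D3(BJ)/def2-SVP, in electronic energy. Now the other solvent. The barrier, counted from the separated molecules, moves by 0.2 kcal/mol on the way from the gas phase into a conductor-like polarizable continuum model of toluene, at B3LYP-D3(BJ)/def2-SVP, in electronic energy: the two values count as about the same. The barrier, counted from the separated molecules, moves by 0.7 kcal/mol on the way from the gas phase into the SMD (solvation model based on density) continuum model of toluene, at B3LYP-D3(BJ)/def2-SVP, in electronic energy: the two values count as about the same.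

Where does the step lead? The step ends with a reaction energy of -22.9 kcal/mol in electronic energy between the minima at the two ends of the path at ωB97M-V/def2-TZVP//B3LYP-D3(BJ)/def2-SVP in the gas phase. We also note a reaction energy of -15.7 kcal/mol in electronic energy between the minima at the two ends of the path at B3LYP-D3(BJ)/def2-SVP in the gas phase. The calculation adds a reaction energy of -28.5 kcal/mol in electronic energy between the separate, relaxed molecules of the two sides at ωB97M-V/def2-TZVP//B3LYP-D3(BJ)/def2-SVP in the gas phase. The blind forecast of -30.0 kcal/mol for the reaction energy in electronic energy between the separate, relaxed molecules of the two sides at ωB97M-V/def2-TZVP//B3LYP-D3(BJ)/def2-SVP in the gas phase was 1.5 kcal/mol too low, which counts as a hit.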